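`c1(ccc(cc1)CN1CCCC1)/C=C/C(=O)c1c(OC[CH:4]=[CH2:2])[c:6]c(c(OC)c1)OC`

How near must C6 stand to C4, and what does that closure cost, in `c1(ccc(cc1)CN1CCCC1)/C=C/C(=O)c1c(OC[CH:4]=[CH2:2])[c:6]c(c(OC)c1)OC>>N1(CCCC1)Cc1ccc(/C=C/C(=O)c2cc(OC)c(OC)[c:6]3[C@@H:4](COc32)[CH2:2])cc1`?

Read the left side with me. What is special about C6? It is a ring carbon of the arene that carries no hydrogen and bears the open valence, so you have a radical centre there. Its neighbours are the ring carbon with the allyl ether oxygen and the ring carbon with a methoxy group. From that oxygen, a methylene group links to C4, and C4 is double-bonded to C2, the terminal methylene. Elsewhere on the ring sit a second methoxy group and the unsaturated ketone side chain.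

Which bonds change? One bond forms: C4-C6. Nothing is drawn as breaking, and C2-C4 becomes single. In the product, C2 is a methylene end with the open valence, hanging from the new ring. In kind, the step is an attack of an aryl radical on an allyl group that closes a five-membered ring.

Two questions are open now. How far apart are C4 and C6 at the transition state, and how much has C2-C4 stretched there? In the reactant you have C2-C4 measuring 1.32 Å at the path's reactant end. The transition state shows a C4-C6 separation of 2.35 Å in the transition structure, alongside C2-C4 measuring 1.34 Å in the transition state. In the product you find C4-C6 measuring 1.52 Å at the product end of the path and C2-C4 measuring 1.49 Å in the path's last minimum.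

Now, how large is the barrier, and where does the step finish? Behind geometries and energies stands OrbMol v2, a neural network potential. In what comes next, gas-phase electronic energy is meant, counted from the minimum on the reactant side. The calculation gives the closure a barrier of 3.4 kcal/mol. For the whole step, the computed figure is a -35.7 kcal/mol reaction energy, between the minima at either end. The path began from a single initial conformer. The potential imitates ωB97M-V/def2-TZVPD.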